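`C/[N:4]=[C:7](\C)[O:6][c:5]1ccc(OC(F)(F)F)cc1>>C[N:4]([C:7](C)=[O:6])[c:5]1ccc(OC(F)(F)F)cc1`

`C/[N:4]=[C:7](\C)[O:6][c:5]1ccccc1>>C[N:4]([C:7](C)=[O:6])[c:5]1ccccc1`

The pair shown is made of two reactions of a single class: each time, from left to right as drawn, a Chapman rearrangement.

A single group separates the two reactions: the trifluoromethoxy member carries a trifluoromethoxy group on the benzene ring, at the position where the hydrogen member carries a hydrogen atom. On the left-hand side of each reaction stands an aryl imidate. Its ring is joined through C5 to O6, O6 is joined to C7, and C7 has a double bond to N4; C7 bears a methyl group, and N4 bears another. On the right-hand side stands a tertiary amide, in which N4 holds three carbon substituents: the ring, the methyl group and C7. The drawn changes are the same for both members. C5-N4 forms, and C5-O6 breaks. O6-C7 rises to a double bond, and C7-N4 drops to a single bond. The changed group stands on none of the atoms N4, C5, O6 and C7, and on neither ring carbon next to C5. It sits further off, on the ring carbon para to C5, three bonds from that atom, on the left-hand side and on the right-hand side alike.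

Right-hand side less left-hand side, taken between the reactant and the product, each at its lowest located minimum: that is either member's reaction energy; lower means more negative or less positive, and a lower member is named only where the two differ by more than 1.0 kcal/mol; at neither level is a structure relaxed again: reactants and products stand as optimised at B3LYP-D3(BJ)/def2-SVP; neither the kind of energy nor the medium changes: each number is an electronic reaction energy in the gas phase.

The reaction energies at M06-2X/def2-TZVP are -17.7 kcal/mol (the trifluoromethoxy member) and -19.0 kcal/mol (the hydrogen member), so that the hydrogen member lies 1.3 kcal/mol lower.

For the reaction energy at ωB97M-V/def2-TZVP the calculation returns -18.8 kcal/mol for the trifluoromethoxy member and -20.1 kcal/mol for the hydrogen member; the two differ by 1.3 kcal/mol, with the hydrogen member the lower.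

Run the hydrogen member's reaction forwards and the trifluoromethoxy member's backwards, on paper: the energy of that exchange is the hydrogen member's reaction energy less the trifluoromethoxy member's.

The shifts from M06-2X/def2-TZVP to ωB97M-V/def2-TZVP are -1.1 kcal/mol (the trifluoromethoxy member) and -1.1 kcal/mol (the hydrogen member): the difference stays at -1.3 kcal/mol, the same to the tenth.

For this class the count runs over 178 pairs, which draw on 132 reactions: a reaction energy shifts by 1.2 kcal/mol in the median, a difference by 0.1 kcal/mol (sizes only); eight in ten differences change by 0.4 kcal/mol at most; a lower member can be named at M06-2X/def2-TZVP in 67 pairs: at ωB97M-V/def2-TZVP the same member is lower in 57, the other in none, and the call is too close in 10; this pair is one of the pairs counted for the class.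

Looking ahead to the next pair of this class, the difference at M06-2X/def2-TZVP serves as the estimate at ωB97M-V/def2-TZVP, to within 0.4 kcal/mol eight times out of ten; the ranking is kept in 57 of 67 ranked pairs; single reaction energies are shifted at least twice as much, 1.2 kcal/mol against 0.1 kcal/mol in the median; the 0.4 kcal/mol reflects how the differences scatter, not how accurate either level is.

The rule holds exactly here: the difference is the same to the tenth at both settings; at M06-2X/def2-TZVP as at ωB97M-V/def2-TZVP, the lower reaction energy belongs to the hydrogen member.

How often such an estimate holds was counted on some computed cases of the class; for further cases it may hold less often.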